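`F[C:1]([CH:3]=[CH2:8])=[CH2:2].O=C1C[C:6](=[CH2:4])C(=O)O1`

Across the fluoro, methoxy, methyl, chloro and bromo members of one ring-forming reaction, how high is the barrier, and which other quantity changes from member to member along with it?

All five members join a diene that bears one group on C1 to the same cyclic anhydride, `[CH2:4]=[C:6]1CC(=O)OC1=O`, in which the methylene end C4 is double-bonded to the ring atom C6. C6 also carries a ring carbonyl carbon and a ring methylene carbon. The fluoro member serves as the drawn example: `F[C:1]([CH:3]=[CH2:8])=[CH2:2].O=C1C[C:6](=[CH2:4])C(=O)O1>>O=C1C[C@:6]2(C(=O)O1)[CH2:2][C:1](F)=[CH:3][CH2:8][CH2:4]2`. In every member C8-C4 forms and C2-C6 forms; C4-C6, C1-C2 and C8-C3 each drop to a single bond, and C3-C1 rises to a double bond. At the transition state of each member the reacting atoms form a ring of six atoms. The drawn product has a six-membered ring, C1, C2, C6, C4, C8 and C3, that shares C6 with the five-membered anhydride ring.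

The five dienes, taken in the order named above, are `[CH2:8]=[CH:3][C:1](=[CH2:2])F`, `[CH2:8]=[CH:3][C:1](=[CH2:2])OC`, `[CH2:8]=[CH:3][C:1](=[CH2:2])C`, `[CH2:8]=[CH:3][C:1](=[CH2:2])Cl` and `[CH2:8]=[CH:3][C:1](=[CH2:2])Br`. They differ in the group on C1 alone. C1 takes part in neither new bond: it is bonded to C2, one end of the diene, and to C3, and it stays in the new ring, with its group, on the double bond C3-C1. C2 lies one bond from C1 and C8 lies two bonds from it. As drawn, the members fall into three sets by the atom attached to C1: a halogen atom in the fluoro, chloro and bromo members, oxygen in the methoxy member and carbon in the methyl member. Three things stay open once the structures are read: how high each barrier is, how much energy each reaction gives, and how the transition states differ.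

How high is the climb in each member? Barriers are counted from the separated molecules; unless something else is named they are given in electronic energy, in the gas phase, at ωB97M-V/def2-TZVP//B3LYP-D3(BJ)/def2-SVP. The barrier in electronic energy above the separated molecules at ωB97M-V/def2-TZVP//B3LYP-D3(BJ)/def2-SVP in the gas phase for the fluoro member, 17.9 kcal/mol, and that for the methoxy member, 17.2 kcal/mol, are about the same. For two others, the barrier in electronic energy above the separated molecules at ωB97M-V/def2-TZVP//B3LYP-D3(BJ)/def2-SVP in the gas phase for the methyl member, 16.8 kcal/mol, and that for the chloro member, 16.8 kcal/mol, are about the same. Alongside these stands a 16.6 kcal/mol barrier in electronic energy above the separated molecules at ωB97M-V/def2-TZVP//B3LYP-D3(BJ)/def2-SVP in the gas phase for the bromo member. The calculation gives a range of 1.3 kcal/mol between the lowest and the highest value of the barrier in electronic energy above the separated molecules at ωB97M-V/def2-TZVP//B3LYP-D3(BJ)/def2-SVP in the gas phase in the series.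

Does the reaction energy change along with the barrier? The calculation yields a reaction energy of -47.2 kcal/mol in electronic energy between the separate, relaxed molecules of the two sides at ωB97M-V/def2-TZVP//B3LYP-D3(BJ)/def2-SVP in the gas phase for the fluoro member. Next comes a reaction energy of -48.1 kcal/mol in electronic energy between the separate, relaxed molecules of the two sides at ωB97M-V/def2-TZVP//B3LYP-D3(BJ)/def2-SVP in the gas phase for the methoxy member. Then comes a reaction energy of -48.5 kcal/mol in electronic energy between the separate, relaxed molecules of the two sides at ωB97M-V/def2-TZVP//B3LYP-D3(BJ)/def2-SVP in the gas phase for the methyl member. Beside these stands a reaction energy of -48.3 kcal/mol in electronic energy between the separate, relaxed molecules of the two sides at ωB97M-V/def2-TZVP//B3LYP-D3(BJ)/def2-SVP in the gas phase for the chloro member. There is also a reaction energy of -48.5 kcal/mol in electronic energy between the separate, relaxed molecules of the two sides at ωB97M-V/def2-TZVP//B3LYP-D3(BJ)/def2-SVP in the gas phase for the bromo member.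

The remaining quantities belong to the transition state. For what comes next, by bond order is meant the Wiberg bond order in the IAO basis, by charge the IAO charge, at B3LYP-D3(BJ)/def2-SVP. How far along the path does it stand? The transition state is early in all five members. How long is the forming bond C8-C4 in each member? In rising order of the length of C8-C4 at the transition state: the methoxy member, 2.03 Å; the fluoro member, 2.07 Å, and the methyl member, 2.08 Å, and the bromo member, 2.10 Å, and the chloro member, 2.10 Å, about the same.

How much of the change in bond order has been made in the two forming bonds? The two forming bonds have made 36% of their change in bond order on average at the transition state of the fluoro member, and the two forming bonds have made 38% of their change in bond order on average at the transition state of the methoxy member. The two forming bonds have made 35% of their change in bond order on average at the transition state of the methyl member, the two forming bonds have made 35% of their change in bond order on average at the transition state of the chloro member, and the two forming bonds have made 35% of their change in bond order on average at the transition state of the bromo member.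

Which of the two new bonds has come further? At the transition state of the methyl member, C8-C4 is further along than C2-C6, and at the transition state of the methoxy member, C2-C6 is less advanced than C8-C4. At the transition state of the fluoro member, C2-C6 is less advanced than C8-C4, and at the transition state of the bromo member, C8-C4 is further along than C2-C6.

How evenly do the two bonds change? Here the calculation finds a synchronicity of 0.73 at the transition state of the fluoro member and a synchronicity of 0.71 at the transition state of the methoxy member. The other three members show a synchronicity of 0.72 at the transition state of the methyl member, a synchronicity of 0.75 at the transition state of the chloro member and a synchronicity of 0.76 at the transition state of the bromo member.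

C2 stands beside the group on C1. What charge does it carry at the transition state in each member? The pair from before has C2 with a charge of -0.31 e at the transition state of the fluoro member and C2 with a charge of -0.33 e at the transition state of the methoxy member. The other three members show C2 with a charge of -0.27 e at the transition state of the methyl member, C2 with a charge of -0.27 e at the transition state of the chloro member and C2 with a charge of -0.27 e at the transition state of the bromo member.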